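Student: When someone quotes "the barrier" of a step, how many numbers could that be, and which one am I reading?

Tutor: Let us take one real step and look at it closely: `C=C/[CH:3]=[N+:5](/C)[O-:2].C1COC([C:4]#[CH:7])O1>>C=C[C@H:3]1[N:5](C)[O:2][C:4](C2OCCO2)=[CH:7]1`. The vinyl group sits on C3, which also carries one hydrogen and is doubly bonded to N5. N5 bears a methyl group and a positive formal charge, and its other neighbour, O2, bears the negative one. In the second partner, C4 carries a ring with two oxygen atoms, and C7 is the end of the alkyne, with its hydrogen. Two new bonds are drawn, C3-C7 and O2-C4, and they close a ring through C3, N5, O2, C4 and C7. C3-N5 drops to a single bond. C7-C4, a triple bond in the alkyne, is a double bond in the product `C=C[C@@H]1C=C(C2OCCO2)ON1C`.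

The step drawn here, read from left to right, is a 1,3-dipolar cycloaddition of a nitrone to an alkyne.

So, how high is the saddle point of this step? Does that height stay the same when the kind of energy, the level or the medium changes? And where does the path end?

For a start we need a convention: unless something else is named, barriers are counted from the complex of the two partners and given in electronic energy, in the gas phase, at ωB97M-V/def2-TZVP//B3LYP-D3(BJ)/def2-SVP. On that footing the calculation finds a barrier of 19.0 kcal/mol above the complex of the two partners, in electronic energy at ωB97M-V/def2-TZVP//B3LYP-D3(BJ)/def2-SVP in the gas phase.

Now walk through the kinds of energy. Zero-point energy is the vibrational energy that a molecule keeps even in its lowest state. With that term included, the step has a barrier of 19.0 kcal/mol above the complex of the two partners, in electronic energy with zero-point energy at ωB97M-V/def2-TZVP//B3LYP-D3(BJ)/def2-SVP in the gas phase. Enthalpy comes next, and there the step has a barrier of 18.0 kcal/mol above the complex of the two partners, in enthalpy at ωB97M-V/def2-TZVP//B3LYP-D3(BJ)/def2-SVP in the gas phase. Passing on to free energy, we meet a barrier of 21.1 kcal/mol above the complex of the two partners, in free energy (harmonic, 1 atm) at ωB97M-V/def2-TZVP//B3LYP-D3(BJ)/def2-SVP in the gas phase. A new treatment of the low modes brings a barrier of 20.3 kcal/mol above the complex of the two partners, in free energy (low modes after Grimme, 1 atm) at ωB97M-V/def2-TZVP//B3LYP-D3(BJ)/def2-SVP in the gas phase. Now the standard state, with the harmonic treatment: the step carries a barrier of 21.1 kcal/mol above the complex of the two partners, in free energy (harmonic, 1 M) at ωB97M-V/def2-TZVP//B3LYP-D3(BJ)/def2-SVP in the gas phase. The other treatment of the low modes carries a barrier of 20.3 kcal/mol above the complex of the two partners, in free energy (low modes after Grimme, 1 M) at ωB97M-V/def2-TZVP//B3LYP-D3(BJ)/def2-SVP in the gas phase.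

Then hold the geometries fixed and swap the method. On the geometries optimised at B3LYP-D3(BJ)/def2-SVP, the saddle point's and those of the minima on both sides, the barrier in electronic energy above the complex of the two partners in the gas phase comes to 18.3 kcal/mol at B3LYP-D3(BJ)/def2-SVP, 19.7 kcal/mol at M06-2X/6-311+G(d,p), 17.3 kcal/mol at PBE0-D3(BJ)/def2-TZVP, 19.6 kcal/mol at ωB97X-D/def2-SVP and 19.0 kcal/mol at ωB97M-V/def2-TZVP. Taken one by one, set against B3LYP-D3(BJ)/def2-SVP, M06-2X/6-311+G(d,p)//B3LYP-D3(BJ)/def2-SVP raises the barrier, counted from the complex of the two partners, by 1.4 kcal/mol; both barriers are in electronic energy in the gas phase. Next, set against B3LYP-D3(BJ)/def2-SVP, PBE0-D3(BJ)/def2-TZVP//B3LYP-D3(BJ)/def2-SVP moves the barrier, counted from the complex of the two partners, by 1.0 kcal/mol: the two values count as about the same; both barriers are in electronic energy in the gas phase. And set against B3LYP-D3(BJ)/def2-SVP, ωB97X-D/def2-SVP//B3LYP-D3(BJ)/def2-SVP raises the barrier, counted from the complex of the two partners, by 1.3 kcal/mol; both barriers are in electronic energy in the gas phase.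

The solvent comes last. Going from the gas phase to a conductor-like polarizable continuum model of toluene at B3LYP-D3(BJ)/def2-SVP, in electronic energy, moves the barrier, counted from the complex of the two partners, by 0.4 kcal/mol: the two values count as about the same. With a second model of the same solvent, going from the gas phase to the SMD (solvation model based on density) continuum model of toluene at B3LYP-D3(BJ)/def2-SVP, in electronic energy, moves the barrier, counted from the complex of the two partners, by 0.4 kcal/mol: the two values count as about the same. Now a different solvent: going from the gas phase to a conductor-like polarizable continuum model of acetonitrile at B3LYP-D3(BJ)/def2-SVP, in electronic energy, moves the barrier, counted from the complex of the two partners, by 0.8 kcal/mol: the two values count as about the same. Its second model completes the series: going from the gas phase to the SMD (solvation model based on density) continuum model of acetonitrile at B3LYP-D3(BJ)/def2-SVP, in electronic energy, moves the barrier, counted from the complex of the two partners, by 0.7 kcal/mol: the two values count as about the same.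

Finally, where does the step lead?

The path shows a reaction energy of -35.8 kcal/mol between the minima at the two ends of the path, in electronic energy at B3LYP-D3(BJ)/def2-SVP in the gas phase.

The step has a reaction energy of -42.0 kcal/mol between the minima at the two ends of the path, in electronic energy at ωB97M-V/def2-TZVP//B3LYP-D3(BJ)/def2-SVP in the gas phase.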